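In `O=C(C(F)(F)F)[C:9]1=C[CH:1]=[CH:6][CH2:5][CH2:4]1.O=C1OC(=O)[CH:3]=[CH:11]1>>O=C(C(F)(F)F)[c:9]1c[cH:1][cH:6][cH:5][cH:4]1.O=C1OC(=O)[CH2:3][CH2:11]1` four bonds to hydrogen change: H5-C11 forms, H4-C3 forms, H5-C5 breaks and C4-H4 breaks. Two hydrogens leave one ring and arrive on another, and no bond between the two heavy skeletons appears in the product structures.

Where do the hydrogens start? The ring of `O=C([C:9]1=C[CH:1]=[CH:6][CH2:5][CH2:4]1)C(F)(F)F` has six carbons. C9 carries the trifluoroacetyl group and a double bond to an unlabelled ring carbon. That carbon is joined to C1, C1 is double-bonded to C6, and C6 is joined to C5. C5 is bonded to C4, and C4 closes the ring at C9. C5 and C4 are the two methylene carbons of the ring, and each gives up one of its two hydrogens: H5 from C5, H4 from C4.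

What does the ring become? C5-C4, C5-C6 and C4-C9 gain double-bond character, and C1-C6 gives up double-bond character. The product `O=C([c:9]1c[cH:1][cH:6][cH:5][cH:4]1)C(F)(F)F` has a six-carbon ring with no methylene carbon left, and the trifluoroacetyl group still on C9 as drawn.

Where do the hydrogens end? The ring of `O=C1[CH:11]=[CH:3]C(=O)O1` has five atoms: one oxygen, two carbonyl carbons, and C3 and C11, which are joined by a double bond. C11-C3 drops to a single bond. H4 ends on C3 and H5 ends on C11, so the anhydride ring of `O=C1[CH2:11][CH2:3]C(=O)O1` has two methylene carbons side by side. The carbonyl groups and the ring oxygen keep their bonds as drawn. C5 and C4 are neighbours, and C3 and C11 are neighbours, so the pair of hydrogens passes from one pair of adjacent carbons to another.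

How high is the barrier to this exchange of two hydrogens?

No structure was relaxed in a solvent: each number there rests on single points at the gas-phase geometries and is set against the gas phase; energies are electronic, at B3LYP-D3(BJ)/def2-SVP, the barrier counted from the complex of the two partners; 0.5 kcal/mol or less counts as about the same.

The calculation arrives at a barrier of 31.1 kcal/mol in the gas phase.

The conductor-like model lowers the barrier by 4.4 kcal/mol in acetonitrile and lowers it by 2.3 kcal/mol in toluene.

SMD lowers the barrier by 4.2 kcal/mol in acetonitrile and lowers it by 1.9 kcal/mol in toluene.

The conductor-like model and SMD lie within 0.5 kcal/mol of each other in the barrier, for each solvent.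

The charges are IAO charges.

The named atoms as drawn are the ring carbons C9, C1, C6, C5 and C4, the anhydride carbons C3 and C11, and the hydrogens H5 and H4; at them H5-C5 and C4-H4 break, H5-C11 and H4-C3 form, C11-C3 drops to a single bond, C5-C4, C5-C6 and C4-C9 gain double-bond character, and C1-C6 gives up double-bond character.

The named atoms bear about as much charge, whatever its sign, at the transition state as at the reactant end of the path.

In every 100 steps computed alike whose named atoms bear about as much charge, signs aside, at the transition state, acetonitrile in the conductor-like model lowers the barrier in 46, raises it in 18 and leaves it about the same in 36: this step belongs to the 46 with the lower barrier; in SMD acetonitrile lowers this step's barrier. On the same geometries the more reliable ωB97M-V/def2-TZVP gives this step a gas-phase barrier of 38.9 kcal/mol.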